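In `C[C:10]#[N+:1][N-:6][C:7](c1ccccc1Cl)=[C:8](C)[CH3:4]>>C/[CH:10]=[N:1]/[N:6]=[C:7](/c1ccccc1Cl)[C:8](C)=[CH2:4]`, a methyl group sits on C10, an ortho-chlorophenyl group on C7, and two methyl groups on C8, one of them with C4 as its carbon. The step drawn here, read from left to right, is a [1,6] shift of hydrogen from a methyl group, cis to the dipole on the far carbon of the vinyl group, to the nitrile carbon of an N-vinyl nitrile imine, giving an azine. This shift is one of two rival steps of this nitrile imine, and this calculation does not show it to beat the other, ring closure to a 4H-pyrazole.

The left side is one molecule, the nitrile imine `C[C:10]#[N+:1][N-:6][C:7](=[C:8](C)[CH3:4])c1ccccc1Cl`. Its dipole is drawn with a positive formal charge on N1 and a negative formal charge on N6, and C10 carries no hydrogen. The right side is also one molecule, the azine `[CH2:4]=[C:8](C)/[C:7](=[N:6]\[N:1]=[CH:10]\C)c1ccccc1Cl`, and it is drawn with no formal charges. Read along the chain from C10 to C4, the atoms N1, N6, C7 and C8 lie between the carbon that receives H4 and the carbon that gives it up. One bond forms and one breaks as drawn. H4-C10 is the new bond on the product side, and C10 there bears the former H4 beside its methyl group. H4-C4 breaks, and the methyl carbon C4 becomes a methylene end with two hydrogens. The other changes in the drawing lie in the bonds of the chain. N1-C10 is a triple bond on the left and a double bond on the right. C7-N6 rises to a double bond. C8-C7 drops to a single bond. C4-C8 rises to a double bond.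

A reaction energy here is the product side's energy less the reactant side's, taken between the reactant and the product, each at its lowest located minimum; everything here is at B3LYP-D3(BJ)/def2-SVP in the gas phase, the geometries and harmonic frequencies too; the class is one in which one molecule becomes another. For this step the calculation gives a reaction energy of -17.4 kcal/mol in electronic energy and of -16.8 kcal/mol with zero-point energy: its correction is +0.6 kcal/mol. Zero-point energy is what vibrations hold even at absolute zero, and the correction is its change from the reactant side to the product side; the number of molecules stays the same, so no free motion is traded for vibration: the correction comes from vibrations that have grown stiffer or softer. Across all classes, over 17,607 computed steps in which one molecule becomes another (none larger than 26 non-hydrogen atoms), 0.0 kcal/mol is the median correction, and from -0.9 kcal/mol to +1.9 kcal/mol lie four in five; a step of an unknown class can go by the rule by the count of molecules: its electronic reaction energy alone, with a margin of 1.9 kcal/mol. For the 99 steps counted in this class alone the correction has a median of +0.7 kcal/mol and spans +0.3 kcal/mol to +1.0 kcal/mol in four cases of five; this step lies inside that range. The class's own rule puts the reaction energy with zero-point energy of a further step of the class at its electronic reaction energy plus 0.7 kcal/mol, margin 0.4 kcal/mol (how far that range reaches from its median: at least four in five of the counted steps stay within that margin); such a margin covers the correction alone and says nothing of how accurate either reaction energy is; 0.4 kcal/mol on a median correction of 0.7 kcal/mol: more than half: what the class adds for a further step is the direction of the correction more than a number. This step by the count of molecules: -17.4 kcal/mol unchanged, against -16.8 kcal/mol from the calculation, a gap of 0.6 kcal/mol, inside the count's margin of 1.9 kcal/mol. The class's rule on this step: -17.4 kcal/mol plus 0.7 kcal/mol gives -16.7 kcal/mol, which lies 0.1 kcal/mol from the computed -16.8 kcal/mol, inside the class's margin of 0.4 kcal/mol; the nearer estimate is the class's. This step's electronic reaction energy is better taken from ωB97M-V/def2-TZVP, which on the same geometries gives -25.3 kcal/mol.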